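`CC(=O)[C:6]#[N+:9][O-:7].N#C/[CH:2]=[CH:3]/C(F)(F)F`

A: My notes give several numbers for the barrier of one step; what does "the barrier" mean here?

B: Begin with the ring of five atoms in which the bonds change, C6, N9, O7, C3 and C2, and read it off the reaction `CC(=O)[C:6]#[N+:9][O-:7].N#C/[CH:2]=[CH:3]/C(F)(F)F>>CC(=O)[C:6]1=[N:9][O:7][C@H:3](C(F)(F)F)[C@H:2]1C#N`. The step drawn here, read from left to right, is a 1,3-dipolar cycloaddition of a nitrile oxide to an alkene. In the left-hand partner, C6 carries the acetyl group and is triply bonded to N9, which bears a formal plus charge, while O7 bears the formal minus charge. In the other partner, C2 carries the cyano group, C3 carries the trifluoromethyl group, and a double bond joins the two. Two bonds form, C6-C2 and O7-C3, and they close the ring. C2-C3 drops to a single bond, and C6-N9 ends as a double bond. The product `CC(=O)C1=NO[C@H](C(F)(F)F)[C@H]1C#N` carries no formal charges.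

So the open questions are these. How high does the path climb on its way to that ring? Which kind of energy is being quoted? From which starting point is the height counted?

Take the convention for this text: unless something else is named, an energy here is an electronic energy at ωB97M-V/def2-TZVP on geometries from B3LYP-D3(BJ)/def2-SVP in the gas phase, and a barrier is counted from the separated molecules. On that footing the step has a 9.7 kcal/mol barrier in electronic energy above the separated molecules at ωB97M-V/def2-TZVP//B3LYP-D3(BJ)/def2-SVP in the gas phase.

Now walk through the kinds of energy, one at a time. Zero-point energy is the next term, and with it the step has a 10.3 kcal/mol barrier in electronic energy with zero-point energy above the separated molecules at ωB97M-V/def2-TZVP//B3LYP-D3(BJ)/def2-SVP in the gas phase. Enthalpy comes after that, giving a 9.8 kcal/mol barrier in enthalpy above the separated molecules at ωB97M-V/def2-TZVP//B3LYP-D3(BJ)/def2-SVP in the gas phase. The next kind is free energy, where the calculation finds a 23.4 kcal/mol barrier in free energy (harmonic, 1 atm) above the separated molecules at ωB97M-V/def2-TZVP//B3LYP-D3(BJ)/def2-SVP in the gas phase. Low modes can be handled by Grimme's treatment, and that version has a 24.3 kcal/mol barrier in free energy (low modes after Grimme, 1 atm) above the separated molecules at ωB97M-V/def2-TZVP//B3LYP-D3(BJ)/def2-SVP in the gas phase.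

One choice remains within free energy. The standard state fixes the reference at which each species is counted, and for a dissolved species that reference is a concentration, the molar one. On that reference the harmonic treatment has a 21.5 kcal/mol barrier in free energy (harmonic, 1 M) above the separated molecules at ωB97M-V/def2-TZVP//B3LYP-D3(BJ)/def2-SVP in the gas phase. Grimme's treatment on the same reference has a 22.4 kcal/mol barrier in free energy (low modes after Grimme, 1 M) above the separated molecules at ωB97M-V/def2-TZVP//B3LYP-D3(BJ)/def2-SVP in the gas phase.

Then there is the starting point of the count. Two partners can be counted apart, as separated molecules, or from the complex that they form. From that complex the step has a 15.2 kcal/mol barrier in electronic energy above the complex of the two partners at ωB97M-V/def2-TZVP//B3LYP-D3(BJ)/def2-SVP in the gas phase. In free energy, the same complex gives a 17.4 kcal/mol barrier in free energy (harmonic, 1 atm) above the complex of the two partners at ωB97M-V/def2-TZVP//B3LYP-D3(BJ)/def2-SVP in the gas phase.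

The two starting points also have a distance of their own to state. Counted from the complex of the two partners the barrier in electronic energy at B3LYP-D3(BJ)/def2-SVP in the gas phase is 7.8 kcal/mol higher than counted from the separated molecules. One caution: in a basis of this size each partner borrows the other's basis functions once the two are close, which lowers the complex and the transition state by a few kcal/mol against the separated molecules (basis-set superposition).

Where does the step lead, once the ring has closed? The step has a reaction energy in electronic energy between the minima at the two ends of the path at ωB97M-V/def2-TZVP//B3LYP-D3(BJ)/def2-SVP in the gas phase that comes to -44.1 kcal/mol. It also has a reaction energy in electronic energy between the minima at the two ends of the path at B3LYP-D3(BJ)/def2-SVP in the gas phase that comes to -34.0 kcal/mol.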